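At the reacting atoms of `Fc1ccccc1[C:7]#[N+:1][S-:5].c1coc([CH:4]=[CH2:3])n1>>Fc1ccccc1[C:7]1=[N:1][S:5][C@@H:4](c2ncco2)[CH2:3]1`, the groups can be read straight from the drawing. In the nitrile sulfide `Fc1ccccc1[C:7]#[N+:1][S-:5]`, C7 carries no hydrogen: it is joined to a phenyl ring and, by a drawn triple bond, to N1. That phenyl ring has a fluorine atom on the ring carbon next to the one attached to C7. N1 bears the formal positive charge and is joined to S5, which bears the formal negative charge and has no other substituent. In the alkene `[CH2:3]=[CH:4]c1ncco1`, C3 is a methylene end with two hydrogens and no other group. C4, its neighbour across the double bond, carries one hydrogen and an oxazole ring, attached through the ring carbon that lies between the ring oxygen and the ring nitrogen. As drawn, from left to right, this step is a 1,3-dipolar cycloaddition of a nitrile sulfide to an alkene. The new bonds join the two ends of the chain C7, N1, S5 to the two alkene carbons. C7-C3 forms between the carbon that bears the fluorinated phenyl ring and the methylene end, and S5-C4 forms between the sulfur and the carbon that bears the oxazole ring. Two bonds form in this step, and no bond breaks outright. C7-N1, drawn as a triple bond in the reactant, drops to a double bond in the product, and C3-C4 drops to a single bond. The nitrogen-sulfur bond is drawn single on both sides, and N1 keeps C7 and S5 as its two neighbours. The product `Fc1ccccc1[C:7]1=[N:1][S:5][C@@H:4](c2ncco2)[CH2:3]1` carries no formal charges and holds a new five-membered ring of one sulfur, one nitrogen and three carbons. In this product the fluorinated phenyl ring remains on C7, which is now a ring atom. The oxazole ring remains on C4, which also holds its hydrogen and is joined to S5 and C3. C3 stands as a methylene group between C4 and C7, and C4 is drawn with one defined configuration. How far a bond has come means the share that it has made of its change in Wiberg bond order between the path's two ends; energies are electronic, at B3LYP-D3(BJ)/def2-SVP, in the gas phase, counted from the complex of the two partners. 12.8 kcal/mol up to the saddle point, -28.6 kcal/mol from end to end of the path. The saddle point in numbers: C7-C3 2.21 Å (bond order 0.30) and S5-C4 2.86 Å (bond order 0.19). There the two forming bonds have come 26% of their way on the mean; in its class, 410 steps computed alike, the median is 27% and eight of ten lie between 22% and 32%: this step lies inside that span. These steps split at their median reaction energy, -33.6 kcal/mol: the more downhill half has its saddle points at a median of 26%, the other half at 29%: in this class the bonds have come less far at the saddle points of the more downhill steps; this step is of the less downhill half. Its class beside two others computed alike, in the order of their median reaction energies; each gives that median and the median of how far the bonds have come at the saddle points: this step's own class, 410 steps: -33.6 kcal/mol, 27%; 434 steps of the kind a 1,3-dipolar cycloaddition of an azide to an alkene: -21.0 kcal/mol, 35%; 210 steps of the kind an electrocyclic ring opening of a cyclobutene: -9.5 kcal/mol, 45%. A next step of this step's class has 5 points to allow for around the class's median: eight of ten or more of its steps keep within that; less far the more downhill that next step is. On the same geometries the more reliable ωB97M-V/def2-TZVP gives this step a reaction energy of -40.2 kcal/mol. At ωB97M-V/def2-TZVP the median reaction energy for this step's class would be about -44 kcal/mol in place of -33.6 kcal/mol.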